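How high is the barrier of `CO/[CH:5]=[CH:7]/[CH2:8][B:2](F)F>>CO[C@@H:5]([CH:7]=[CH2:8])[B:2](F)F`, and how does its transition state look?

Begin with what the forecaster could see: the two structures, the bonds that change, the level and the medium. What it could not see was any number of the calculation. In the reactant C8 carries the boron atom B2 with its two fluorines, C7 and C5 are joined by the double bond, and C5 bears the methoxy group. In the product B2 stands on C5 beside the methoxy group, and the double bond lies between C7 and C8. So B2-C5 forms and B2-C8 breaks, while C7-C5 drops to a single bond and C8-C7 rises to a double bond.

The step drawn here, read from left to right, is a 1,3-borotropic shift of an allylboron compound.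

The forecaster pictured boron bridging C5 and C8 at once through its empty orbital. The forecaster reasoned that the two fluorines would feed lone-pair density into that orbital and blunt its pull on the allyl pi cloud. That should leave the bridged transition state less stabilised and push the barrier up. The forecaster argued that the methoxy group would stabilise the reactant through conjugation with the C7-C5 double bond, and that an oxygen-to-boron contact in the product would give back only part of that. The forecaster inferred a figure for the barrier from these two effects. It expected both boron-carbon distances to be stretched, with B2-C8 a little shorter than B2-C5 because the reactant would be the more stable side (a mistaken inference, since the Hammond postulate puts a transition state nearer the less stable side). A nearly symmetric bridged geometry should result, and the forecaster judged the transition state central.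

Take the height of the climb. For the energies, barriers are counted from the minimum at the reactant end of the path; unless something else is named they are given in electronic energy, in the gas phase, at ωB97M-V/def2-TZVP//B3LYP-D3(BJ)/def2-SVP. In the calculation, on the geometries optimised at B3LYP-D3(BJ)/def2-SVP, the saddle point's and those of the minima on both sides, the barrier in electronic energy above the minimum at the reactant end of the path in the gas phase comes to 40.2 kcal/mol at B3LYP-D3(BJ)/def2-SVP, 38.1 kcal/mol at M06-2X/6-311+G(d,p), 37.5 kcal/mol at M06-2X/6-31G(d), 38.3 kcal/mol at PBE0-D3(BJ)/def2-TZVP and 40.1 kcal/mol at ωB97M-V/def2-TZVP. The blind forecast of 18.0 kcal/mol for the barrier in electronic energy above the minimum at the reactant end of the path at ωB97M-V/def2-TZVP//B3LYP-D3(BJ)/def2-SVP in the gas phase came out 22.1 kcal/mol too low. For the step as a whole the calculation has a reaction energy in electronic energy between the minima at the two ends of the path at ωB97M-V/def2-TZVP//B3LYP-D3(BJ)/def2-SVP in the gas phase that comes to 10.8 kcal/mol.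

Now the saddle point itself, which carries a single imaginary frequency of 551i cm-1. Along the path the bonds change in one stage.

The breaking bond comes next, with B2-C8 measuring 1.57 Å at the reactant end of the path and B2-C8 measuring 1.91 Å at the transition state. The forecast of 1.98 Å for B2-C8 came out 0.07 Å too long, which counts as a hit. For the forming bond the optimised structures have B2-C5 measuring 1.58 Å at the product end of the path and B2-C5 measuring 1.76 Å at the transition state. The forecast of 2.12 Å for B2-C5 came out 0.36 Å too long.

What of the electrons? By bond order is meant the Wiberg bond order in the IAO basis, by charge the IAO charge, at B3LYP-D3(BJ)/def2-SVP. The boron atom appears as B2 with a charge of 0.74 e at the reactant end of the path and B2 with a charge of 0.64 e at the transition state. The receiving carbon appears as C5 with a charge of 0.06 e at the reactant end of the path and C5 with a charge of -0.03 e at the transition state. The saddle point shows a B2-C5 bond order of 0.59 beside a B2-C8 bond order of 0.48. Along the carbon chain the calculation has a C8-C7 bond order of 1.33 and a C7-C5 bond order of 1.17.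

Last comes the question of how far the step has gone. B2-C5 has made 61% of its change in bond order, and B2-C8 has made 51% of its change in bond order. On average the two forming and breaking bonds stand at 56% of their change in bond order. The blind forecast that the transition state would be central holds: the saddle point is central.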